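Which bonds change in `CC(C)(C)c1cccc(-[c:6]2[n:2][s:7][c:9](=O)[o:8]2)c1>>CC(C)(C)c1cccc([C:6]#[N+:2][S-:7])c1.O=[C:9]=[O:8]`, and what barrier does this step have?

The step drawn here, read from left to right, is a loss of carbon dioxide from a 1,3,4-oxathiazol-2-one to a nitrile sulfide.

C6-O8 and S7-C9 have to break, and no bond has to be made between atoms that were unconnected. The other two changes are changes of bond order, at C6-N2 and at C9-O8. The reactant `CC(C)(C)c1cccc(-[c:6]2[n:2][s:7][c:9](=O)[o:8]2)c1` holds a five-membered ring, and its ring atoms run C6, N2, S7, C9, O8, with O8 joined back to C6. C6 is the ring carbon between nitrogen and oxygen, and it bears a phenyl ring. That phenyl ring carries a tert-butyl group meta to the point of attachment. The aryl group is a spectator as drawn and remains on C6 in the product. C9 is the ring carbon between sulfur and oxygen, and it bears a carbonyl oxygen outside the ring, an atom without a label. N2, S7 and O8 carry no substituent. The two bonds that break are separated by O8 and C9 on one side of the ring and by N2 on the other, with S7 next to C9, so the ring is cut into two fragments. One fragment holds C6, N2 and S7, and the nitrogen-sulfur bond stays intact. It leaves as `CC(C)(C)c1cccc([C:6]#[N+:2][S-:7])c1`, in which C6-N2 is a triple bond, N2 bears a formal positive charge and S7 is a terminal atom with a formal negative charge. The other fragment holds C9 and O8 and leaves as `O=[C:9]=[O:8]`: C9-O8 rises to a double bond, and C9 now has two oxygen neighbours and nothing else.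

Counted from the reactant at its lowest located minimum: electronic energies, gas phase, geometries from B3LYP-D3(BJ)/def2-SVP throughout. 33.3 kcal/mol at B3LYP-D3(BJ)/def2-SVP, 40.8 kcal/mol at ωB97M-V/def2-TZVP: this step's barrier moves by +7.5 kcal/mol between the two. Its class, 97 steps computed alike, has a median of +7.5 kcal/mol for that change, with eight of ten from +6.5 kcal/mol to +8.0 kcal/mol: this step lies inside that span. The barrier at B3LYP-D3(BJ)/def2-SVP with the class's median added came within 1.0 kcal/mol of the barrier at ωB97M-V/def2-TZVP in eight of ten or more of these steps: allow for as much on a next step of the class. Held against this step: the sum, 40.8 kcal/mol, lies 0.0 kcal/mol from the barrier at ωB97M-V/def2-TZVP, 40.8 kcal/mol: inside the allowance.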